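On seeing `Oc1ncc[nH]1` and `OC1=[N+]=[C-]CN1` side by side, the forecaster thought of a shift of one hydrogen between neighbouring ring carbons. The labelled reaction, `Oc1n[cH:3][cH:8][nH]1>>OC1=[N+]=[C-:3][CH2:8]N1`, sets out what has to happen. H3 stands on C3, the carbon next to the unprotonated ring nitrogen, and C8 is the adjacent carbon, which already bears one hydrogen. C3-H3 breaks and C8-H3 forms. In the product as drawn, C8 carries two hydrogens, C3 carries none and has a formal negative charge, and the neighbouring nitrogen has a formal positive charge with a double bond on either side. The three reacting atoms, C3, H3 and C8, make up a ring of three at the transition state. The hydroxyl group sits on the carbon between the two nitrogens, away from these atoms.

The forecaster reasoned that the ring would give up its cyclic conjugation in this step. It expected the product, with its separated formal charges, to be a species of very high energy. The forecaster judged that the hydroxyl group could give no help to the migrating hydrogen. It pictured a bridged arrangement in which the hydrogen would be partly bonded to both carbons. Such a shift should be costly in the forecaster's view, since the hydrogen would have to give up a well-directed bond while both carbons would have to rehybridise. A very high barrier was therefore expected. The forecaster argued that a product so high in energy should pull the transition state toward itself, so that the saddle point would come late on the path. From this it inferred that the breaking bond should be somewhat longer than the forming one, and that both should lie in the bridging range.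

Now to the geometry of the saddle point. The hydrogen starts with C3-H3 measuring 1.09 Å at the reactant end of the path and ends with C8-H3 measuring 1.10 Å at the product end of the path. Between these two ends, the calculation gives C8-H3 at 1.28 Å and C3-H3 at 1.38 Å at the transition state. For the electronic description of this bridged arrangement, the charges are IAO charges and the bond orders are of Wiberg's kind, in the IAO basis. The calculation gives a bond order of 0.51 for C8-H3 at the transition state and a bond order of 0.39 for C3-H3, and the carbon-carbon link beneath the bridging hydrogen shows a bond order of 1.27 for C3-C8. On how far the change has gone, the calculation finds that the two forming and breaking bonds have made 57% of their change in bond order on average. It also assigns a synchronicity of 0.96 at the transition state, and along the path the bonds change in one stage. The charges at the two carbons can be followed as well: the calculation gives a charge of -0.08 e on C3 at the reactant end of the path and a charge of -0.23 e on C3 at the transition state. The migrating hydrogen itself carries a charge of 0.22 e on H3.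

The question of cost remains. On the convention, energies are given in electronic energy at B3LYP-D3(BJ)/def2-SVP in the gas phase, unless something else is named, and a barrier is counted from the minimum at the reactant end of the path. The calculation gives a 76.5 kcal/mol barrier in electronic energy above the minimum at the reactant end of the path at B3LYP-D3(BJ)/def2-SVP in the gas phase. For the step as a whole it gives a reaction energy of 60.4 kcal/mol in electronic energy between the minima at the two ends of the path at B3LYP-D3(BJ)/def2-SVP in the gas phase.

The guesses can now be taken one at a time. On the forming bond, the blind forecast of 1.32 Å for C8-H3 at the transition state came out 0.04 Å too long, which counts as a hit. On the breaking bond, the forecast of 1.40 Å for C3-H3 came out 0.02 Å too long, which counts as a hit. On the height of the climb, the blind forecast of 70.0 kcal/mol for the barrier in electronic energy above the minimum at the reactant end of the path at B3LYP-D3(BJ)/def2-SVP in the gas phase came out 6.5 kcal/mol too low. On where the saddle point lies along the path, the blind forecast that the transition state would be late does not hold: the saddle point is central.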